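In `C[C:6](C)=[N+:7]=[N-:9]` the carbon C6 carries two methyl groups and is joined to N7, which is joined to the terminal N9. In `[CH2:8]=[C:4](C)OC` the carbon C4 bears a methyl and a methoxy group, and its neighbour C8 is a plain methylene end. The product `CO[C@@]1(C)CC(C)(C)N=N1` is a five-membered ring.

Which bonds must change? C6-C8 forms and N9-C4 forms, while C8-C4 and C6-N7 each drop to a single bond.

What would one expect for the height of the climb? The forecaster reasoned that both partners push electrons and that their frontier orbitals should pair poorly. It thought that the oxygen lone pair could support C4 as N9 closes onto it. It reasoned that building two fully substituted carbons at once should make the approach costly, so the barrier was expected to lie above that of the simplest parent case.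

What would one expect for the energy released? The forecaster argued that trading two pi bonds for two sigma bonds should pay well. It thought that the substituted ring and the lost conjugation of the methoxy oxygen with the double bond should take some of that back.

Now the energies need a convention: what follows is electronic energy at ωB97M-V/def2-TZVP on geometries from B3LYP-D3(BJ)/def2-SVP in the gas phase wherever nothing else is named, with each barrier counted from the separated molecules. For this saddle point the calculation finds a barrier in electronic energy above the separated molecules at ωB97M-V/def2-TZVP//B3LYP-D3(BJ)/def2-SVP in the gas phase that comes to 18.5 kcal/mol. The blind forecast of 18.0 kcal/mol for the barrier in electronic energy above the separated molecules at ωB97M-V/def2-TZVP//B3LYP-D3(BJ)/def2-SVP in the gas phase was 0.5 kcal/mol too low, which counts as a hit.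

On the product side stands a -40.0 kcal/mol reaction energy in electronic energy between the separate, relaxed molecules of the two sides at ωB97M-V/def2-TZVP//B3LYP-D3(BJ)/def2-SVP in the gas phase. As to the reaction energy, the blind forecast of -32.0 kcal/mol for the reaction energy in electronic energy between the separate, relaxed molecules of the two sides at ωB97M-V/def2-TZVP//B3LYP-D3(BJ)/def2-SVP in the gas phase was 8.0 kcal/mol too high.

What happens when the kind of energy is changed? With the zero-point term included, the same saddle point has a barrier in electronic energy with zero-point energy above the separated molecules at ωB97M-V/def2-TZVP//B3LYP-D3(BJ)/def2-SVP in the gas phase that comes to 19.5 kcal/mol. The enthalpy of activation is the difference in enthalpy between the transition state and the starting point, that is, the electronic difference with zero-point and thermal terms included. Here it appears as a barrier in enthalpy above the separated molecules at ωB97M-V/def2-TZVP//B3LYP-D3(BJ)/def2-SVP in the gas phase that comes to 18.9 kcal/mol. The harmonic free energy yields a barrier in free energy (harmonic, 1 atm) above the separated molecules at ωB97M-V/def2-TZVP//B3LYP-D3(BJ)/def2-SVP in the gas phase that comes to 32.2 kcal/mol. Treating the low modes after Grimme and moving the standard state leads to a barrier in free energy (low modes after Grimme, 1 M) above the separated molecules at ωB97M-V/def2-TZVP//B3LYP-D3(BJ)/def2-SVP in the gas phase that comes to 30.7 kcal/mol.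

From where else can the count start? The two partners form a complex, and from it the optimised structures give a barrier in electronic energy above the complex of the two partners at ωB97M-V/def2-TZVP//B3LYP-D3(BJ)/def2-SVP in the gas phase that comes to 19.3 kcal/mol.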